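One group is what changes. In `N#Cc1ccc(CC=O)cc1` the methylene next to the aldehyde carbon carries a 4-cyanophenyl group. In `O=CCCc1ccccc1` that methylene carries a benzyl group. The partner in both reactions is `C=CC(=C)Br`, a diene with bromine on an inner carbon.

I write the reaction out with its labels: `Br[C:9]([CH:2]=[CH2:8])=[CH2:7].N#Cc1ccc(C[CH:1]=[O:5])cc1>>N#Cc1ccc(C[C@H:1]2[CH2:8][CH:2]=[C:9](Br)[CH2:7][O:5]2)cc1`. I fix the atoms now. C1 is the aldehyde carbon and O5 its oxygen. C7 and C8 are the two methylene ends of the diene, and the bromine sits on C9. Two bonds form: C8-C1 and C7-O5. The reacting atoms C1, C8, C2, C9, C7 and O5 make a ring of six atoms at the transition state, and the shape is exo in both members. C2-C9 rises to a double bond. C8-C2 drops to a single bond. C9-C7 drops to a single bond. C1-O5 drops to a single bond.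

Where does the change sit? C1 gains a bond, and the methylene is its neighbour. The varied group hangs on that methylene. I place it on no atom that gains a bond, but on an atom next to one.

Three questions follow from that. Does a change at that distance reach the barrier? Does it reach the transition state? Does it reach the end of the step?

I start with the barrier, and for that I need energies. The level is ωB97M-V/def2-TZVP//B3LYP-D3(BJ)/def2-SVP in the gas phase, the energies are given in electronic energy and a barrier is counted from the separated molecules, unless something else is named. For this pair, going from the benzyl member to the 4-cyanophenyl member lowers the barrier in electronic energy above the separated molecules at ωB97M-V/def2-TZVP//B3LYP-D3(BJ)/def2-SVP in the gas phase by 2.0 kcal/mol, from 27.5 kcal/mol to 25.5 kcal/mol.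

Now the two transition states. Bond orders are Wiberg bond orders in the IAO basis, at B3LYP-D3(BJ)/def2-SVP. C1 is the reacting atom closest to the changed site. I take C8-C1 next: how long is it in each member, and what share of its change in bond order has it made? Then C7-O5, at the oxygen of the same carbonyl, with the same two questions. The two members are about the same in the C8-C1 distance, the C7-O5 distance, the share of its change in bond order that C8-C1 has made and the share of its change in bond order that C7-O5 has made, all at the transition state.

Where does each saddle point stand on its path? The transition state is central in both members.

Now the end of the step, with the ring closed and both new bonds in place. The reaction energy in electronic energy between the separate, relaxed molecules of the two sides at ωB97M-V/def2-TZVP//B3LYP-D3(BJ)/def2-SVP in the gas phase for the benzyl member, -29.7 kcal/mol, and that for the 4-cyanophenyl member, -30.1 kcal/mol, are about the same.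

One pair of barriers remains for me to read. The barrier in electronic energy above the separated molecules at B3LYP-D3(BJ)/def2-SVP in the gas phase for the 4-cyanophenyl member, 19.4 kcal/mol, is lower than that for the benzyl member, 21.8 kcal/mol.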